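`FC(F)(F)[C:9](=[NH:8])[O:4][CH2:7]/[CH:6]=[CH:2]\c1ccc(Br)cc1`

A trifluoromethyl group sits on C9, the imidate carbon, and a bromophenyl ring, with bromine opposite its point of attachment, sits on C2: `FC(F)(F)[C:9](=[NH:8])[O:4][CH2:7]/[CH:6]=[CH:2]\c1ccc(Br)cc1>>FC(F)(F)[C:9]([NH:8][C@@H:2](c1ccc(Br)cc1)[CH:6]=[CH2:7])=[O:4]`. As drawn, from left to right, this step is a [3,3]-sigmatropic rearrangement of an allylic imidate to an amide (the Overman type).

What does the reactant hold? In `[NH:8]=[C:9]([O:4][CH2:7]/[CH:6]=[CH:2]\c1ccc(Br)cc1)C(F)(F)F` six atoms from N8 to C2 make an open chain. N8 bears one hydrogen and is double-bonded to C9; C9 is single-bonded to O4; O4 is joined to the methylene carbon C7; C7 is joined to C6; and a double bond links C6 to C2. C6 and C2 each bear one hydrogen. C7 and the bromophenyl ring stand on the same side of that double bond, as drawn.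

Which bonds change between this structure and `[CH2:7]=[CH:6][C@@H:2]([NH:8][C:9](=[O:4])C(F)(F)F)c1ccc(Br)cc1`? N8-C2 forms, joining the two ends of the chain, and O4-C7, its middle bond, breaks. C9-O4 rises to a double bond and N8-C9 drops to a single bond. C9 is then the carbonyl carbon of an amide. C7-C6 rises to a double bond and C6-C2 drops to a single bond.

What stands at C2 in the product? C2 bears N8, the bromophenyl ring, C6 and one hydrogen, four different groups, and it is drawn as a stereocentre of one configuration. C6 and C7 make up a vinyl group with a methylene end.

The barriers told here are electronic energies, all at B3LYP-D3(BJ)/def2-SVP; no structure was relaxed in a solvent model: each such model acts on the gas-phase geometries as they are; every barrier is taken from the reactant at its lowest located minimum. The path computed for this step runs through the chair saddle point. This step's barrier stands at 33.5 kcal/mol in the gas phase and at 30.2 kcal/mol in a conductor-like polarizable continuum model of acetonitrile: a change of -3.3 kcal/mol. Taking the 395 counted steps of the class together, the shift of the barrier has -1.9 kcal/mol as its median and -3.3 kcal/mol to -0.4 kcal/mol as the span of eight in ten; this step belongs to those counted and lies at the lower edge of that span. For a further step that belongs to this class, take 1.9 kcal/mol off its barrier in the gas phase to estimate the one in the conductor-like model of acetonitrile, the margin being 1.5 kcal/mol (so far does the span reach from its median); no error of a continuum model is in that margin, only the spread of the shift; with 1.5 kcal/mol of margin on 1.9 kcal/mol, eight cases of ten share the sign of the shift, while its size runs from -3.3 kcal/mol to -0.4 kcal/mol. Carried out on this step, the rule gives 33.5 kcal/mol less 1.9 kcal/mol, that is 31.6 kcal/mol; in the conductor-like model of acetonitrile the calculation finds 30.2 kcal/mol, a distance of 1.4 kcal/mol, inside the margin; without the 1.9 kcal/mol of the rule the gap is 3.3 kcal/mol.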